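Start with the ring on the left of `F[C:1]1=[C:3](c2cccnc2)[O:2][C:7](=[O:6])[C:9]1=[O:5]>>[O+:6]#[C-:7].F[C:1]([C:3](c1cccnc1)=[O:2])=[C:9]=[O:5]`. Fluorine sits on C1 and a pyridine ring on C3, and those two carbons share the ring's one carbon-carbon double bond. C3 is bonded to the ring oxygen O2. Next to O2 stands C7, a carbonyl carbon carrying O6, and next to C7 stands C9, another carbonyl carbon, carrying O5 and bonded back to C1. The ring has five atoms. On the right, C7 and O6 stand alone as carbon monoxide, and the rest is an open chain. So O2-C7 breaks and C7-C9 breaks, and that takes the C7 carbonyl out of the ring. C1-C3 drops to a single bond, C9-C1 rises to a double bond, O2-C3 rises to a double bond and C7-O6 rises to a triple bond. Fluorine stays on C1, and the pyridine ring stays on C3.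

As drawn, from left to right, this step is a loss of carbon monoxide from a furan-2,3-dione to an alpha-oxoketene.

The saddle point and the minima on both sides come from an optimisation at B3LYP-D3(BJ)/def2-SVP; every other level here is a single point on those structures. What does each of the other levels do to the barrier? How high is the barrier at each level? And what does the loss of carbon monoxide cost from reactant to separate products?

Energies are given in electronic energy at B3LYP-D3(BJ)/def2-SVP in the gas phase and a barrier is counted from the reactant at its lowest located minimum, unless something else is named. Two of the other levels keep the functional of the geometry's level and swap the basis set. For the first swap, set against B3LYP-D3(BJ)/def2-SVP, B3LYP-D3(BJ)/6-31G(d)//B3LYP-D3(BJ)/def2-SVP lowers the barrier, counted from the reactant at its lowest located minimum, by 1.5 kcal/mol; both barriers are in electronic energy in the gas phase. For the second swap, set against B3LYP-D3(BJ)/def2-SVP, B3LYP-D3(BJ)/def2-TZVP//B3LYP-D3(BJ)/def2-SVP lowers the barrier, counted from the reactant at its lowest located minimum, by 3.9 kcal/mol; both barriers are in electronic energy in the gas phase. The remaining two levels bring in other functionals. With the first of these, set against B3LYP-D3(BJ)/def2-SVP, PBE0-D3(BJ)/def2-TZVP//B3LYP-D3(BJ)/def2-SVP raises the barrier, counted from the reactant at its lowest located minimum, by 5.1 kcal/mol; both barriers are in electronic energy in the gas phase. With the other, set against B3LYP-D3(BJ)/def2-SVP, ωB97M-V/def2-TZVP//B3LYP-D3(BJ)/def2-SVP lowers the barrier, counted from the reactant at its lowest located minimum, by 2.5 kcal/mol; both barriers are in electronic energy in the gas phase.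

Now the barriers themselves, in that same order, with the geometry's own level at the head. Keeping the structures of the saddle point and of the minima on both sides as B3LYP-D3(BJ)/def2-SVP gave them, the barrier in electronic energy above the reactant at its lowest located minimum in the gas phase is 35.3 kcal/mol at B3LYP-D3(BJ)/def2-SVP, 33.8 kcal/mol at B3LYP-D3(BJ)/6-31G(d), 31.4 kcal/mol at B3LYP-D3(BJ)/def2-TZVP, 40.4 kcal/mol at PBE0-D3(BJ)/def2-TZVP and 32.8 kcal/mol at ωB97M-V/def2-TZVP.

Next come the two products, taken as separate molecules, against the reactant, in the same order of levels. Losing carbon monoxide from this ring costs a 30.7 kcal/mol reaction energy at B3LYP-D3(BJ)/def2-SVP in the gas phase, in electronic energy, between the separate, relaxed molecules of the two sides. With the first basis-set swap the same loss costs a 30.3 kcal/mol reaction energy at B3LYP-D3(BJ)/6-31G(d)//B3LYP-D3(BJ)/def2-SVP in the gas phase, in electronic energy, between the separate, relaxed molecules of the two sides. With the second swap it costs a 24.6 kcal/mol reaction energy at B3LYP-D3(BJ)/def2-TZVP//B3LYP-D3(BJ)/def2-SVP in the gas phase, in electronic energy, between the separate, relaxed molecules of the two sides. With the first of the other functionals the loss costs a 34.5 kcal/mol reaction energy at PBE0-D3(BJ)/def2-TZVP//B3LYP-D3(BJ)/def2-SVP in the gas phase, in electronic energy, between the separate, relaxed molecules of the two sides. With the remaining one it costs a 22.8 kcal/mol reaction energy at ωB97M-V/def2-TZVP//B3LYP-D3(BJ)/def2-SVP in the gas phase, in electronic energy, between the separate, relaxed molecules of the two sides.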